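Here is `Cc1c[c:1]([CH3:8])[c:9](-[n:3]2[c:4]([S:6]CC(=O)Nc3c(Cl)cccc3Cl)nn[n:5]2)[c:2]([CH3:7])c1`, molecule A, and your question was what it costs to swing its rings about the moving bond. Walk in from the far end: a benzene ring with a chlorine on each side of the amide nitrogen, then the carbonyl, a methylene and S6, which sits on C4 of a tetrazole. N3 of that ring is bonded to C9 of a benzene ring with three methyl groups. Now take `Cc1o[n:11][c:16](-[c:12]2[c:10](C)ccc[c:14]2[CH3:13])[c:15]1NC(=O)OCc1c(F)cccc1Cl`, molecule B, and walk it the same way: a benzene ring with a fluorine and a chlorine on either side of a methylene, then an oxygen, a carbonyl and a nitrogen on C15 of an isoxazole, whose C16 is bonded to C12 of a benzene ring with two methyl groups. The step, each time, is a turn about the bond between two aromatic rings, through the plane. Both moving bonds join a five-membered aromatic ring to a benzene ring. They part at the ring atom: N3 in molecule A is a nitrogen, C16 in molecule B a carbon, and the tetrazole with its run of nitrogens stands against an isoxazole with one oxygen and one nitrogen. Behind geometries and energies stands OrbMol v2 (a neural network potential). Begin with the neighbours of the moving bond. Around N3-C9 of molecule A, C1 bears a methyl group, C2 bears a methyl group, C4 bears a sulfur substituent and N5 is bare. Going through the plane brings C4 of molecule A past C2 and N5 past C1. The scale is gas-phase electronic energy, from the starting form. That passage meets a 26.9 kcal/mol barrier for molecule A. Each barrier comes from one starting conformer only. End minus start of molecule A is 0.0 kcal/mol, too little to call one the lower. At the saddle point the twist of one ring against the other of molecule A comes to 3°; it is about 85° in the first minimum and about 85° in the second minimum. Find the hydrogens on the drawing: H7 sits on the methyl group at C2, H8 on the one at C1. On the edge where C4 of molecule A faces C2, the closest contact at the transition state is S6···H7 at 2.46 Å. At the transition state, where N5 of molecule A meets C1, N5···H8 is down to 2.40 Å. N3-C9 of molecule A is 1.43 Å in the first minimum, 1.47 Å at the saddle and 1.43 Å in the second minimum. At the transition state the angle N5-N3-C9 of molecule A comes to 114°; it is 123° in the first minimum and 123° in the second minimum. The potential imitates ωB97M-V in def2-TZVPD. Now make the same tour around the other bond, where H13 sits on the methyl group at C14. Around C12-C16 of molecule B, C14 bears a methyl group, C10 bears a methyl group, C15 bears a nitrogen substituent and N11 is bare. Going through the plane brings C14 of molecule B past N11 and C10 past C15. The passage here crosses a saddle point 18.5 kcal/mol above the start for molecule B. End minus start of molecule B comes to 0.3 kcal/mol, and the two count as level. The twist of one ring against the other of molecule B is about 70° in the first minimum, 1° in the transition structure and about 85° in the second minimum. One saddle point was computed per molecule, and more may exist. Where C14 of molecule B passes N11, the nearest approach is H13···N11 at 2.39 Å. The barrier of molecule A is 8.4 kcal/mol higher than that of molecule B. Read that gap with both drawings beside you: molecule A carries a sulfur-linked amide chain, molecule B a carbamate chain with a benzyl end. The molecules differ in more than the groups next to the axis.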